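The forecaster thought first of a fragmentation that breaks three bonds and makes only one. The structures themselves are quickly read. The reactant is `N[C:6](N)([CH:9](O)[OH:2])[CH2:4][CH3:7]`. C6 carries two amino groups, the ethyl group made of C4 and C7, and the carbon C9, which holds two hydroxyl groups and the hydrogen H9. On the product side stand three molecules: `[H]/[O+:2]=[C-:9]\O`, `N[C:6](N)=[CH2:4]` and `[CH4:7]`. Between the two pictures C4-C7 breaks, C6-C9 breaks and C9-H9 breaks, while C7-H9 forms. The five reacting atoms C7, C4, C6, C9 and H9 make up a ring at the saddle point.

The forecaster reasoned that two carbon-carbon bonds and a carbon-hydrogen bond are a heavy price for one new carbon-hydrogen bond and some added pi bonding. It thought that the carbon giving up its hydrogen would be left as a carbene-like centre and not as part of a proper double bond. The forecaster argued that the amino groups would support the new double bond, and that the hydroxyl groups would steady the carbene carbon with their lone pairs. Even with that help the step was expected to be strongly uphill. The forecaster concluded that the barrier should be very high. It inferred from the same argument that the transition state should be late, that the link from C6 to C9 should be essentially gone there, and that the new bond from the methyl carbon to the hydrogen should be close to made.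

Now to what the calculation gives, geometry first. The saddle point shows 1.61 Å for C7-H9 and 1.20 Å for C9-H9 and 2.54 Å for C4-C7 and 2.22 Å for C6-C9 at the transition state. For the hydrogen that changes hands, C9-H9 at the transition state, 1.20 Å, is shorter than C7-H9, 1.61 Å. A word on terms: by bond order is meant the Wiberg bond order in the IAO basis, by charge the IAO charge, at B3LYP-D3(BJ)/def2-SVP on the data set's geometries. On how far the two carbon-carbon bonds have come: C4-C7 has made 67% of its change in bond order at the transition state, and C6-C9 has made 67% of its change in bond order. On the two bonds to the hydrogen: C7-H9 has made 28% of its change in bond order, and C9-H9 has made 28% of its change in bond order. The calculation finds that at the transition state, C6-C9 is further along than C7-H9. Over the whole set, on average the four forming and breaking bonds stand at 47% of their change in bond order at the transition state, and the calculation gives a synchronicity of 0.73 at the transition state.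

Next the energies, and a note on how they are quoted: energies are given in electronic energy at B3LYP-D3/TZVP in the gas phase, unless something else is named, and a barrier is counted from the reactant as the data set optimised it on its own. The energies are the RGD1 data set's own, at B3LYP-D3/TZVP; the set assigned the saddle point to this reaction with a trained classifier and reports no path followed from it at a DFT level; bond orders and charges are ours, at B3LYP-D3(BJ)/def2-SVP on the data set's geometries. The calculation gives a 100.8 kcal/mol barrier in electronic energy at B3LYP-D3/TZVP in the gas phase (above the reactant as the data set optimised it on its own). For the three products against the reactant it gives a reaction energy of 59.8 kcal/mol in electronic energy at B3LYP-D3/TZVP in the gas phase (between the molecules of the two sides, each as the data set optimised it on its own). For the way back it gives a reverse barrier of 41.0 kcal/mol in electronic energy at B3LYP-D3/TZVP in the gas phase (above the separate products, each as the data set optimised it on its own).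

That leaves the verdicts, item by item. On the height of the barrier: the blind forecast of 92.0 kcal/mol for the barrier in electronic energy at B3LYP-D3/TZVP in the gas phase (above the reactant as the data set optimised it on its own) came out 8.8 kcal/mol too low. On where the saddle point stands between the two sides: the blind forecast that the transition state would be late does not hold: this is a central transition state. On the new bond to the methyl carbon: the blind forecast of 1.40 Å for C7-H9 at the transition state came out 0.21 Å too short. On the bond between the diamino carbon and the dihydroxy carbon: the forecast of 2.20 Å for C6-C9 came out 0.02 Å too short, which counts as a hit.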